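How far along its path does the saddle point of this step lie, and where does it stand among the others of its class?

Let us begin at the reactant end of the path, where no bond has started to change and the two molecules are still unjoined. The reaction as drawn is `C=C[C:9]#[N+:3][O-:7].C[C@H](Br)[CH:4]=[O:2]>>C=C[C:9]1=[N:3][O:7][C@H:4]([C@H](C)Br)[O:2]1`. On the left stands `C=C[C:9]#[N+:3][O-:7]`, a chain of carbon, nitrogen and oxygen. C9 is drawn with a triple bond to N3, N3 carries the positive formal charge, and O7, singly bound to N3, carries the negative one. C9 also bears a vinyl group, whose carbon-carbon double bond stands directly beside it. The second molecule is `C[C@H](Br)[CH:4]=[O:2]`, an aldehyde. Its C4 is doubly bound to O2 and carries one hydrogen. The other neighbour of C4 is a stereocentre, a carbon that holds a bromine atom, a methyl group and a hydrogen.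

The step drawn here, read from left to right, is a 1,3-dipolar cycloaddition of a nitrile oxide to a carbonyl group.

Now follow the atoms across. Nothing breaks outright in the drawing, and the changes are these. Two new bonds form: C9-O2 forms between the carbon of the first molecule and the carbonyl oxygen of the second, and O7-C4 forms between the oxygen of the first molecule and the aldehyde carbon of the second. C9-N3 drops from a triple to a double bond. O2-C4 drops to a single bond. The product is `C=C[C:9]1=[N:3][O:7][C@H:4]([C@H](C)Br)[O:2]1`, and it carries no formal charges. There N3 is doubly bound to C9, and O7 is singly bound to both N3 and C4. The drawn product holds a ring of five atoms: C9, N3, O7, C4 and O2. The vinyl group stays on C9, outside that ring. C4 keeps its hydrogen and its link to the carbon with the bromine, and it is drawn as a new stereocentre. That neighbouring carbon still holds its bromine atom, its methyl group and its hydrogen. At the saddle point between the two ends, the reacting atoms form a ring of five atoms.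

Energies are electronic, at B3LYP-D3(BJ)/def2-SVP in the gas phase, counted from the complex of the two partners; how far a bond has come means the share made of its change in Wiberg bond order between the path's two ends. This step's barrier is 15.6 kcal/mol and its reaction energy -25.8 kcal/mol. The saddle point has C9-O2 at 1.96 Å (bond order 0.31) and O7-C4 at 2.11 Å (bond order 0.30). On the mean the two forming bonds have come 31% of their way at the saddle point; the 72 steps of its class computed alike show a median of 30%, eight of ten between 27% and 31%: this step lies at the upper edge of that span, within a point of its end. Halved at the median of their reaction energies, -27.9 kcal/mol, these steps show a median of 29% at the saddle points of the more downhill half and of 30% in the other half: within a point of each other: in this class the two halves do not part; this step is of the less downhill half. Three classes, computed alike and ordered by their median reaction energies, each with that median and, behind it, the median of how far the bonds have come at its saddle points: an intramolecular Diels-Alder reaction, 342 steps: -36.4 kcal/mol, 35%; this step's class, 72 steps: -27.9 kcal/mol, 30%; an electrocyclic ring opening of a cyclobutenone to a vinylketene, 709 steps: -1.0 kcal/mol, 59%. In this step's class the bonds have come within 3 points of the class's median in eight of ten or more of the steps: so much to allow for on a next step of the class. This step's reaction energy is better taken from ωB97M-V/def2-TZVP, which on the same geometries gives -35.5 kcal/mol. At ωB97M-V/def2-TZVP the median reaction energy for this step's class would be about -38 kcal/mol in place of -27.9 kcal/mol.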